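`COC(=O)[N-:1][N+:5](C)=[CH2:7].C/[CH:3]=[CH:4]/C>>COC(=O)[N:1]1[N:5](C)[CH2:7][C@@H:3](C)[C@@H:4]1C`

`COC(=O)[N-:1][N+:5](C)=[CH2:7].C/[CH:3]=[CH:4]/CO>>COC(=O)[N:1]1[N:5](C)[CH2:7][C@H:3](C)[C@H:4]1CO`

Each of the two reactions drawn here, read from left to right, is a 1,3-dipolar cycloaddition of an azomethine imine to an alkene.

Both members use the same dipole. That molecule is an azomethine imine: N5 carries the positive charge, a methyl group and a double bond to the methylene carbon C7, and N5 is bonded to N1, which carries the negative charge and a methoxycarbonyl group. Its partner in both members is a trans alkene with the double bond between C3 and C4, and C3 bears a methyl group in each. Two bonds form: C7-C3 and N1-C4. C7-N5 drops to a single bond, and C3-C4 drops to a single bond. The one change is the group on C4. The methyl member has a methyl group there, on a butene. The hydroxymethyl member has a hydroxymethyl group there, on an allylic alcohol. In both, the group sits directly on an alkene carbon that takes a new bond, with N1 as its new neighbour. Each product is a pyrazolidine, a saturated five-membered ring with two adjacent nitrogens. Its nitrogens keep the methoxycarbonyl group and the methyl group, its ring carbons keep the alkene's substituents, and both formal charges are gone.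

Either member's barrier starts from the separated molecules; electronic energy and the gas phase apply to every barrier here; which barrier is the lower is said only for gaps over 1.0 kcal/mol; no structure is optimised anew for either level: the geometries are those of B3LYP-D3(BJ)/def2-SVP. For the methyl member the barrier at M06-2X/def2-TZVP is 9.7 kcal/mol, for the hydroxymethyl member it is 7.7 kcal/mol: the hydroxymethyl member has the lower barrier, by 2.0 kcal/mol. The barriers at ωB97M-V/def2-TZVP are 8.5 kcal/mol for the methyl member and 6.3 kcal/mol for the hydroxymethyl member; the gap is 2.2 kcal/mol, and the lower barrier is the hydroxymethyl member's. The barriers move by -1.2 kcal/mol for the methyl member and by -1.4 kcal/mol for the hydroxymethyl member between M06-2X/def2-TZVP and ωB97M-V/def2-TZVP; taken as the hydroxymethyl member's barrier less the methyl member's, the gap is -2.0 kcal/mol at M06-2X/def2-TZVP and -2.2 kcal/mol at ωB97M-V/def2-TZVP, a move of 0.2 kcal/mol. Taking the counted pairs of the class together, 242 pairs of 267 reactions, the same change of level moves a barrier by 0.7 kcal/mol in the median and a pair's gap by 0.2 kcal/mol, sizes without sign; eight of ten gaps move by 0.4 kcal/mol or less; 189 of the pairs have a gap that is called at M06-2X/def2-TZVP: at ωB97M-V/def2-TZVP the order is kept in 182 of these, turned round in none and too close to call in 7; the class's count takes in this pair too. If a further pair of this class is in question, the gap at M06-2X/def2-TZVP carries over to ωB97M-V/def2-TZVP as it is, within 0.4 kcal/mol in eight cases of ten; the barriers themselves move at least twice as far: 0.7 kcal/mol in the median against 0.2 kcal/mol; how true either level is lies outside these numbers. Here the gap moves by 0.2 kcal/mol, which is within the allowance of 0.4 kcal/mol; the order of the two holds, with the hydroxymethyl member the lower at M06-2X/def2-TZVP as at ωB97M-V/def2-TZVP.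

How often such an estimate holds was counted on some computed cases of the class; for further cases it may hold less often.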